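`CC(C)C/[CH:4]=[CH:9]/[CH2:3][SiH:8](C)C`

Both reactions share one reacting frame. A silicon atom, Si8, carrying its hydrogen and two methyl groups, stands on the methylene carbon C3; C3 is joined to C9, and C9 carries a double bond to C4. The step is drawn as `CC(C)C/[CH:4]=[CH:9]/[CH2:3][SiH:8](C)C>>CC(C)C[C@H:4]([CH:9]=[CH2:3])[SiH:8](C)C` for the isobutyl member and as `COC(OC)/[CH:4]=[CH:9]/[CH2:3][SiH:8](C)C>>COC(OC)[C@H:4]([CH:9]=[CH2:3])[SiH:8](C)C` for the dimethoxymethyl member. In each, silicon passes from one end of the three-carbon chain to the other: Si8-C4 forms, Si8-C3 breaks, C3-C9 rises to a double bond and C9-C4 drops to a single bond. The hydrogen and methyl groups on silicon stay in place throughout.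

The one change is the group on C4, isobutyl in one reaction and dimethoxymethyl in the other. That group sits directly on an atom that gains a bond, the carbon that receives silicon. What does the exchange do to the barrier? Does it leave a mark on Si8-C4, the new bond at the group's own carbon? Does Si8-C3, at the other end of the chain, change with it? And where does each step end?

For the energies, the level is ωB97M-V/def2-TZVP//B3LYP-D3(BJ)/def2-SVP in the gas phase and the energies are given in electronic energy, unless something else is named; a barrier is counted from the reactant at its lowest located minimum. In the calculation, going from the isobutyl member to the dimethoxymethyl member lowers the barrier in electronic energy above the reactant at its lowest located minimum at ωB97M-V/def2-TZVP//B3LYP-D3(BJ)/def2-SVP in the gas phase by 1.6 kcal/mol, from 48.9 kcal/mol to 47.3 kcal/mol.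

Attention now turns to the two transition states, beginning with the lengths of the two bonds to silicon. Si8-C4 at the transition state of the isobutyl member, 2.36 Å, and Si8-C3, 2.35 Å, are about the same; Si8-C4 at the transition state of the dimethoxymethyl member, 2.36 Å, and Si8-C3, 2.37 Å, are about the same. How far has each bond come at that point? Here bond orders are Wiberg bond orders in the IAO basis, at B3LYP-D3(BJ)/def2-SVP. Setting the two members side by side, the two members are about the same in the Si8-C4 distance, the Si8-C3 distance, the share of its change in bond order that Si8-C4 has made and the share of its change in bond order that Si8-C3 has made, all at the transition state. Within each member, the two bonds can also be compared with one another. Si8-C3 is further along than Si8-C4 at the transition state of the isobutyl member, and at the transition state of the dimethoxymethyl member, Si8-C4 is less advanced than Si8-C3. As for the place of the saddle point on the path, the transition state is central in both members.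

The products carry silicon on C4 and a double bond between C9 and C3, as `C=C[C@@H](CC(C)C)[SiH](C)C` and `C=C[C@@H](C(OC)OC)[SiH](C)C`. For the end of the step, the reaction energy in electronic energy between the separate, relaxed molecules of the two sides at ωB97M-V/def2-TZVP//B3LYP-D3(BJ)/def2-SVP in the gas phase for the isobutyl member, 2.6 kcal/mol, is higher than that for the dimethoxymethyl member, -0.2 kcal/mol. The calculation also holds a second pair of barriers: the barrier in electronic energy above the reactant at its lowest located minimum at B3LYP-D3(BJ)/def2-SVP in the gas phase for the isobutyl member, 51.3 kcal/mol, is higher than that for the dimethoxymethyl member, 49.3 kcal/mol.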